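Let us begin with what the forecaster could see, and what not. It had the two drawn molecules, the product, and the list of bonds that change. It had no number from any calculation. You are in the same position for the next few minutes, so look at the structures with me.

Partner A is `C[N:4]=[O:3]`, which bears O3 and N4, and partner B is `[H]/N=[CH:5]/[O:2]C`, which bears O2 and C5. The product is `[H]/N=[CH:5]/[O:3][N:4](C)[O:2]C`. Which bonds must change? O2-N4 forms and C5-O3 forms, while C5-O2 breaks. The methoxy oxygen leaves the carbon and ends up on the nitrogen, and the nitroso oxygen takes its place on the carbon. The reacting atoms C5, O2, N4 and O3 form a ring of four atoms at the transition state.

How did the reasoning run from there? The forecaster pictured a four-centre exchange in which everything would happen in a single cyclic arrangement. It reasoned that such a small ring should give poor orbital overlap, and it thought the new oxygen-nitrogen single bond would be a weak one. The forecaster argued that the imine nitrogen next to C5 should ease the stretching of the old carbon-oxygen bond. Weighing these against one another, it expected a tall barrier, tempered by that help from the imine nitrogen. For the geometry, the forecaster expected a roughly symmetric arrangement, with both carbon-oxygen contacts stretched by a like amount. It guessed that the breaking one would be slightly the longer of the two. The transition state itself was expected to lie in the middle of the path.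

Now to the calculation, geometry before energy. How long is the new carbon-oxygen contact at the saddle point? The optimised structure has a C5-O3 distance of 1.80 Å at the transition state, on its way to a C5-O3 distance of 1.36 Å at the product end of the path. On this contact, the blind forecast of 1.90 Å for C5-O3 at the transition state is 0.10 Å longer than the calculated value and counts as a hit. And the old bond to the methoxy oxygen? It starts from a C5-O2 distance of 1.34 Å at the reactant end of the path and reaches a C5-O2 distance of 1.71 Å at the transition state. The forecast of 1.98 Å for C5-O2 is 0.27 Å longer than the calculated value. Setting the two side by side, C5-O3 at the transition state, 1.80 Å, is longer than C5-O2, 1.71 Å. The guess that the breaking contact would be slightly the longer does not hold. The third contact of the ring shows an O2-N4 distance of 1.66 Å at the transition state.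

How far have the bonds come? A word on terms before we answer: by bond order is meant the Wiberg bond order in the IAO basis, by charge the IAO charge, at B3LYP-D3(BJ)/def2-SVP. In these terms, O2-N4 has made 67% of its change in bond order at the transition state, and C5-O3 has made 44% of its change in bond order. For the bond that is given up, C5-O2 has made 50% of its change in bond order. Over the whole ring, on average the three forming and breaking bonds stand at 53% of their change in bond order. As to where the saddle point lies on the path, the blind forecast that the transition state would be central holds: this is a central transition state.

You will want to know what the two molecules pay to reach this shape. The convention comes before any energy: unless something else is named, an energy here is an electronic energy at ωB97M-V/def2-TZVP on geometries from B3LYP-D3(BJ)/def2-SVP in the gas phase, and a barrier is counted from the complex of the two partners. Splitting the climb into its parts, the 12.5 kcal/mol of electronic energy to distort partner A, the 42.8 kcal/mol of electronic energy to distort partner B and the electronic interaction energy of 9.2 kcal/mol between them add up to the barrier of 64.5 kcal/mol in electronic energy above the separated molecules at B3LYP-D3(BJ)/def2-SVP in the gas phase. Between the two partners, the electronic distortion energy of partner B at B3LYP-D3(BJ)/def2-SVP in the gas phase, 42.8 kcal/mol, is larger than that of partner A, 12.5 kcal/mol.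

That leaves the height that the forecast was asked for. How high is it? The computed path has a barrier in electronic energy above the complex of the two partners at ωB97M-V/def2-TZVP//B3LYP-D3(BJ)/def2-SVP in the gas phase that comes to 70.3 kcal/mol. Set against that number, the blind forecast of 43.0 kcal/mol for the barrier in electronic energy above the complex of the two partners at ωB97M-V/def2-TZVP//B3LYP-D3(BJ)/def2-SVP in the gas phase lies 27.3 kcal/mol under the calculated value.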